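Bonds to break in `O=[C:5]1[CH2:4][CH2:8][C@@H:1]1F>>O=[C:5]=[CH2:4].F[CH:1]=[CH2:8]`: C4-C8 and C1-C5.

As drawn, from left to right, this step is a [2+2] cycloreversion of a cyclobutanone to a ketene and an alkene.

The reactant, `O=[C:5]1[CH2:4][CH2:8][C@@H:1]1F`, is a four-membered ring ketone with one fluorine substituent. C1-C5 joins the carbonyl carbon C5 to C1, the carbon that bears the fluorine and the one stereocentre of the drawing. C4-C8 joins the two methylene carbons. The product side holds two separate molecules. One is the ketene `[CH2:4]=[C:5]=O`, made up of C4, C5 and the carbonyl oxygen, and here C4-C5 rises to a double bond. C5 becomes the central ketene carbon, doubly bonded on both sides. The other is the alkene `[CH2:8]=[CH:1]F`, fluoroethene, made up of C1, C8 and the fluorine, and here C8-C1 rises to a double bond. C1 is an alkene carbon in the drawing of the product, with no stereo mark.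

In this class one molecule becomes two; for both reaction energies the reactant side's energy is taken off the product side's: a difference between the separate, relaxed molecules of the two sides; the level is B3LYP-D3(BJ)/def2-SVP in the gas phase, for geometries and harmonic frequencies too. This step's reaction energy is 23.5 kcal/mol in electronic energy and 18.4 kcal/mol with zero-point energy: a correction of -5.1 kcal/mol. Every vibration keeps some energy even at absolute zero, its zero-point energy; two molecules made from one have fewer vibrations together than the one had. For the 8,144 computed steps of whatever class in which one molecule becomes two, the largest with 24 non-hydrogen atoms, the median correction is -3.8 kcal/mol, four in five from -5.0 kcal/mol to -2.4 kcal/mol; without a class to go by, the estimate is the electronic reaction energy less 3.8 kcal/mol, give or take 1.4 kcal/mol. Within the class, over 53 counted steps, the correction has its median at -4.6 kcal/mol; -5.0 kcal/mol to -4.4 kcal/mol holds four of five; the step told here stands under that range. The class's rule gives a further step's reaction energy with zero-point energy as its electronic reaction energy less 4.6 kcal/mol, give or take 0.4 kcal/mol, that range's farthest reach from its median; neither margin says how accurate a reaction energy is at this level: each measures the spread of the correction. This step by the coarser rule: 19.7 kcal/mol, against 18.4 kcal/mol from the calculation, a gap of 1.3 kcal/mol, inside that rule's margin of 1.4 kcal/mol. The class's rule on this step: 23.5 kcal/mol less 4.6 kcal/mol gives 18.9 kcal/mol, 0.5 kcal/mol from the computed 18.4 kcal/mol, outside the class's margin of 0.4 kcal/mol; on this step the class's rule is the closer of the two.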